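Reading the drawing, an aromatic ring stands on one end of the three-carbon chain and an azide on the other: `COC(=O)c1ccc(/[CH:1]=[CH:3]/[CH2:8][N:4]=[N+:7]=[N-:2])cc1>>COC(=O)c1ccc([C@@H:1]([CH:3]=[CH2:8])[N:2]=[N+:7]=[N-:4])cc1`. As drawn, from left to right, this step is a [3,3]-sigmatropic shift of an allylic azide (Winstein rearrangement). The reactant, `COC(=O)c1ccc(/[CH:1]=[CH:3]/[CH2:8][N:4]=[N+:7]=[N-:2])cc1`, is a methyl benzoate with that chain para to the ester group. C1 is the chain carbon joined to the ring and carries one hydrogen. C3 is the middle carbon, also with one hydrogen, and its double bond to C1 is drawn trans. C8 is a methylene carbon at the other end of the chain, and it holds the azide through N4. The azide runs N4, N7, N2, with a formal positive charge on N7 and a formal negative charge on N2. In the product, `[CH2:8]=[CH:3][C@@H:1]([N:2]=[N+:7]=[N-:4])c1ccc(C(=O)OC)cc1`, the azide sits on C1 and the chain ends in a vinyl group. N2-C1 forms and N4-C8 breaks. C3-C1 drops to a single bond, and C8-C3 rises to a double bond, which makes C8 a methylene end. The nitrogen joined to carbon is now N2, and N4 is the free end of the azide, with the formal negative charge. C1 now carries four different groups: the aromatic ring, a hydrogen, N2 and the vinyl group through C3. The product is drawn as one stereoisomer, with C1 as its stereocentre. The zero of every barrier is the reactant at its lowest located minimum; the barriers told here are electronic energies, all at B3LYP-D3(BJ)/def2-SVP; the geometries are those optimised in the gas phase, and a solvent model enters by single-point energies on them. From the gas phase to a conductor-like polarizable continuum model of acetonitrile this step's barrier goes from 25.7 kcal/mol to 23.7 kcal/mol: a change of -2.0 kcal/mol. With 140 steps of this class counted, the barrier shifts by a median of -1.7 kcal/mol, in eight of ten steps by -2.6 kcal/mol to -0.7 kcal/mol; this step, itself counted, lies within that span. With a further step of the class in view, the class's rule gives that step's barrier in the conductor-like model of acetonitrile as the one in the gas phase less 1.7 kcal/mol; the margin that goes with the estimate is 1.0 kcal/mol, the farthest that the span runs from its median; no error of a continuum model is in that margin, only the spread of the shift; the margin of this class is larger than half of its median shift (1.0 kcal/mol against 1.7 kcal/mol): in eight of ten counted steps the barrier shifts the same way, by -2.6 kcal/mol at one end and -0.7 kcal/mol at the other. With this step's own numbers the rule reads 25.7 kcal/mol less 1.7 kcal/mol, or 24.0 kcal/mol; computed in the conductor-like model of acetonitrile, the barrier is 23.7 kcal/mol, so that 0.3 kcal/mol lies between the two, inside the margin; without the 1.7 kcal/mol of the rule the gap is 2.0 kcal/mol.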